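The forecaster had before it the two drawn structures, the list of bonds that change, and the question asked; it had no geometry of any saddle point, no energy and no bond order. The reactant is `C[C@@H]1[C@H](C)[C@@H:3]1[C:7]#[N:2]`, a cyclopropane with two methyl groups on two ring carbons and a cyano group on the third ring carbon, C3. The product is `[C-]#[N+][C@@H]1[C@H](C)[C@@H]1C`, in which the same ring carbon carries the same two-atom unit by its other end. Written with labels, the step is `C[C@@H]1[C@H](C)[C@@H:3]1[C:7]#[N:2]>>C[C@@H]1[C@H](C)[C@@H:3]1[N+:2]#[C-:7]`. C3-C7 breaks and C3-N2 forms, while C7 and N2 remain joined to each other in both drawings. The three reacting atoms therefore make up a ring of three at the transition state.

From these structures the forecaster reasoned toward a barrier. It expected the climb to contain the cost of going to the isomer it thought to be the poorer in stability, plus whatever a bridged arrangement would cost on its own account. The forecaster pictured that arrangement as polarized, with C3 expected to take on positive character and the cyano unit expected to behave like an anion held at a distance. It reasoned, mistakenly, that the bent ring bonds should feed electron density to such a centre (they stabilize a cation next to the ring, whereas one on a carbon of the intact ring, such as C3, is destabilized), and that the two methyl groups should add to this. The barrier should, in the forecaster's view, come down somewhat on that account relative to a plain alkyl group.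

On geometry, the forecaster expected both partial bonds to be stretched at the saddle point. It expected the distance from C3 to C7 to exceed the distance from C3 to N2. The forecaster argued that a step of this direction should have a product-like transition state, and it guessed a late one.

Turning to the calculation, the geometry comes before the energies. The starting nitrile has a C3-C7 distance of 1.44 Å at the reactant end of the path, and the isonitrile has a C3-N2 distance of 1.40 Å at the product end of the path. Between them, the calculation gives 1.84 Å for C3-N2 and 1.68 Å for C3-C7 at the transition state. On how these distances translate into bonding, the bond orders are of Wiberg's kind, in the IAO basis and the charges are IAO charges, at B3LYP-D3(BJ)/def2-SVP. The calculation gives a C3-N2 bond order of 0.42 at the transition state and a C3-C7 bond order of 0.66. Expressed as progress, the two forming and breaking bonds have made 40% of their change in bond order on average, and the calculation gives a synchronicity of 0.98 at the transition state. As for the course of the rearrangement, the path has a single stage.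

The charges speak to the polarized picture. The calculation puts -0.18 e on C3 at the reactant end of the path and -0.05 e on C3 at the transition state. For the carbon of the migrating unit it gives 0.12 e on C7 at the reactant end of the path and -0.09 e on C7 at the transition state.

For the energies, what follows is electronic energy at ωB97M-V/def2-TZVP on geometries from B3LYP-D3(BJ)/def2-SVP in the gas phase wherever nothing else is named, with each barrier counted from the minimum at the reactant end of the path. The calculation gives a barrier of 61.1 kcal/mol in electronic energy above the minimum at the reactant end of the path at ωB97M-V/def2-TZVP//B3LYP-D3(BJ)/def2-SVP in the gas phase. Across the whole step it gives a reaction energy of 21.8 kcal/mol in electronic energy between the minima at the two ends of the path at ωB97M-V/def2-TZVP//B3LYP-D3(BJ)/def2-SVP in the gas phase.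

The verdicts can now be taken item by item. On the height of the climb, the blind forecast of 57.0 kcal/mol for the barrier in electronic energy above the minimum at the reactant end of the path at ωB97M-V/def2-TZVP//B3LYP-D3(BJ)/def2-SVP in the gas phase came out 4.1 kcal/mol too low. On the forming bond, the blind forecast of 1.82 Å for C3-N2 at the transition state came out 0.02 Å too short, which counts as a hit. On the breaking bond, the forecast of 1.95 Å for C3-C7 came out 0.27 Å too long. On the position of the saddle point along the path, the blind forecast that the transition state would be late does not hold: this is an early transition state.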